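The forecaster saw the structures, the bonds that change, the level of theory, the medium and the question asked; it saw no number of the calculation. The reaction was drawn as `C=[C:5]=[C:3](C)[CH:7](C)[CH:9]=O>>C=[C:5]([CH:9]=O)/[C:3](C)=[CH:7]\C`. On the left, C5 is the central carbon of an allene, double bonded to a methylene end and to C3. C3 carries a methyl group and is bonded to C7, which carries a methyl group, a hydrogen and the formyl carbon C9. On the right, C9 is bonded to C5, and C3 and C7 are joined by a double bond. The formyl group has thus moved from C7 to C5: C5-C9 forms, C9-C7 breaks, C3-C7 rises to a double bond and C5-C3 drops to a single bond.

From these structures one would expect C9 to bridge C7 and C5 at the saddle point, bound partially to both. The forecaster reasoned that a formyl group should migrate well because its carbonyl pi system could accept electron density from the developing allylic fragment. The forecaster reasoned that the shift would still cost a great deal, though somewhat less than a plain alkyl group would need. It reasoned that the C9-C7 bond would largely break before much C5-C9 bonding could be established. The forecaster judged that the methyl groups on C7 and C3 would help only slightly. Both partial bonds should join carbon to carbon at the same migrating atom, so the forecaster expected them to be close in length, each of them stretched. The forecaster reasoned that a strongly downhill step should leave the breaking C9-C7 bond marginally shorter than the forming C5-C9 bond. The forecaster concluded that the transition state would be central.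

The calculation begins with C9-C7 measuring 1.52 Å at the reactant end of the path. From there the path leads to C9-C7 measuring 1.93 Å at the transition state. The forecast of 2.05 Å for C9-C7 is 0.12 Å longer than the calculated value and counts as a hit. On the forming side the path passes through C5-C9 measuring 1.90 Å; the forecast of 2.15 Å for C5-C9 is 0.25 Å longer than the calculated value.

Lengths are one measure of the bonding in the ring of four atoms, and electron sharing is another. The charges are IAO charges and the bond orders are of Wiberg's kind, in the IAO basis, at B3LYP-D3(BJ)/def2-SVP. The two partial bonds to the migrating carbon carry a bond order of 0.48 for C5-C9 at the transition state and a bond order of 0.48 for C9-C7. The other two bonds of the ring appear with a bond order of 1.20 for C3-C7 and a bond order of 1.25 for C5-C3. Set against the two ends of the path, C5-C9 has covered 45% of the way to its product bond order, and C9-C7 has covered 50% of the way to its product bond order. On average the two forming and breaking bonds stand at 48% of their change in bond order, with a synchronicity of 0.95 at the transition state. Along the path C9-C7 and C5-C9 change together, and the path has a single stage. The forecaster's guess that C9-C7 would largely break before much C5-C9 bonding was established does not hold. The blind forecast that the transition state would be central holds: this is a central transition state.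

What remains is the energy of the shift. Energies are given in electronic energy at ωB97M-V/def2-TZVP//B3LYP-D3(BJ)/def2-SVP in the gas phase, unless something else is named, and a barrier is counted from the minimum at the reactant end of the path. The step as a whole comes with a reaction energy of -12.9 kcal/mol in electronic energy between the minima at the two ends of the path at ωB97M-V/def2-TZVP//B3LYP-D3(BJ)/def2-SVP in the gas phase. The climb to the saddle point is the last question. Keeping the structures of the saddle point and of the minima on both sides as B3LYP-D3(BJ)/def2-SVP gave them, the barrier in electronic energy above the minimum at the reactant end of the path in the gas phase is 52.8 kcal/mol at B3LYP-D3(BJ)/def2-SVP, 53.1 kcal/mol at M06-2X/def2-TZVP and 54.1 kcal/mol at ωB97M-V/def2-TZVP. The blind forecast of 39.0 kcal/mol for the barrier in electronic energy above the minimum at the reactant end of the path at ωB97M-V/def2-TZVP//B3LYP-D3(BJ)/def2-SVP in the gas phase lies 15.1 kcal/mol under the calculated value.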